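`C/[CH:5]=[CH:2]\[CH2:4][O:3]/[CH:8]=[CH:9]/C(=O)C(F)(F)F`

Six atoms carry every change of bonding in this step: C5, C2, C4, O3, C8 and C9, which at the transition state form a ring of six atoms in a chair shape. The reactant `C/[CH:5]=[CH:2]\[CH2:4][O:3]/[CH:8]=[CH:9]/C(=O)C(F)(F)F` is an open chain in which the methylene carbon C4 links the alkene C2-C5 to the ether oxygen O3, and O3 is joined to the second alkene, C8-C9. C5 bears a methyl group, and C9 bears the trifluoroacetyl group. One bond forms, C9-C5, and one bond breaks, O3-C4. Around them the double bonds change places. C8-O3 rises to a double bond and C4-C2 rises to a double bond, while C9-C8 drops to a single bond and C2-C5 drops to a single bond. The product `C[C@H:5]([CH:2]=[CH2:4])[C@@H:9](C(=O)C(F)(F)F)[CH:8]=[O:3]` thus holds an aldehyde at C8, a terminal vinyl group at C2 and C4, and two adjacent stereocentres at C5 and C9.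

How high is the saddle point above the reactant, and how does the answer depend on the level chosen? The convention comes before the values: energies are given in electronic energy at B3LYP-D3(BJ)/def2-SVP in the gas phase, unless something else is named, and a barrier is counted from the reactant at its lowest located minimum. The saddle point and the minima on both sides were optimised at that level, and every other level is a single point on those structures.

The shifts are taken level by level, starting with the same hybrid without its dispersion term: in electronic energy in the gas phase, the change from B3LYP-D3(BJ)/def2-SVP to B3LYP/def2-SVP//B3LYP-D3(BJ)/def2-SVP raises the barrier, counted from the reactant at its lowest located minimum, by 5.8 kcal/mol. With the next hybrid in the same basis set, in electronic energy in the gas phase, the change from B3LYP-D3(BJ)/def2-SVP to PBE0-D3(BJ)/def2-SVP//B3LYP-D3(BJ)/def2-SVP raises the barrier, counted from the reactant at its lowest located minimum, by 4.1 kcal/mol. For the third level, in electronic energy in the gas phase, the change from B3LYP-D3(BJ)/def2-SVP to M06-2X/6-31G(d)//B3LYP-D3(BJ)/def2-SVP raises the barrier, counted from the reactant at its lowest located minimum, by 8.0 kcal/mol. For the fourth, in electronic energy in the gas phase, the change from B3LYP-D3(BJ)/def2-SVP to ωB97X-D/6-311+G(d,p)//B3LYP-D3(BJ)/def2-SVP raises the barrier, counted from the reactant at its lowest located minimum, by 5.4 kcal/mol.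

What are the barriers themselves? The geometry's own level yields a 25.4 kcal/mol barrier in electronic energy above the reactant at its lowest located minimum at B3LYP-D3(BJ)/def2-SVP in the gas phase. The single point that comes next has a 31.2 kcal/mol barrier in electronic energy above the reactant at its lowest located minimum at B3LYP/def2-SVP//B3LYP-D3(BJ)/def2-SVP in the gas phase. Then comes a 29.6 kcal/mol barrier in electronic energy above the reactant at its lowest located minimum at PBE0-D3(BJ)/def2-SVP//B3LYP-D3(BJ)/def2-SVP in the gas phase. The third single point returns a 33.4 kcal/mol barrier in electronic energy above the reactant at its lowest located minimum at M06-2X/6-31G(d)//B3LYP-D3(BJ)/def2-SVP in the gas phase. The series closes with a 30.9 kcal/mol barrier in electronic energy above the reactant at its lowest located minimum at ωB97X-D/6-311+G(d,p)//B3LYP-D3(BJ)/def2-SVP in the gas phase.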